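Which groups sit on the reacting atoms as drawn? The reaction is `C/[N:5]=[C:7](\C)[O:3][c:4]1ccc(-c2ccco2)cc1>>C[N:5]([C:7](C)=[O:3])[c:4]1ccc(-c2ccco2)cc1`. As drawn, from left to right, this step is a Chapman rearrangement.

What is the reactant? It is an aryl imidate, and four atoms carry all its changes: O3, C4, N5 and C7. C7 bears a methyl group, a double bond to N5 and a single bond to O3. N5 bears a methyl group of its own. O3 links C7 to C4, a carbon of a benzene ring.

What stands on that ring? C4 has only O3 as its substituent, and both ring carbons next to it bear hydrogen. Para to C4 sits a furan ring, joined through the carbon next to the furan oxygen. The benzene ring has six ring atoms and the furan ring five, one of them oxygen. No bond of the furan ring stands among those that change.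

How are the reacting atoms connected? The chain runs C4, O3, C7, N5, which places N5 three bonds from C4. The aryl group therefore passes from oxygen to nitrogen along a chain inside one molecule.

Which bonds change? C4-O3 breaks and C4-N5 forms, so C4 exchanges one partner for another. O3-C7 rises to a double bond, and C7-N5 drops to a single bond.

What is new in the product? It is the tertiary amide `C[C:7](=[O:3])[N:5](C)[c:4]1ccc(-c2ccco2)cc1`: N5 now bears the aryl ring, its methyl group and the acetyl carbon C7, and O3 is a carbonyl oxygen.

The geometries come from B3LYP-D3(BJ)/def2-SVP; the barriers, electronic energies in the gas phase, count from the reactant at its lowest located minimum. From B3LYP-D3(BJ)/def2-SVP to B3LYP-D3(BJ)/def2-TZVP this step's barrier goes from 40.1 kcal/mol to 39.9 kcal/mol: by -0.2 kcal/mol. Eight of ten of the 117 steps of its class computed alike show a move between -1.8 kcal/mol and +0.1 kcal/mol, with a median of -0.5 kcal/mol: this step lies inside that span. Between B3LYP-D3(BJ)/def2-SVP and B3LYP-D3(BJ)/def2-TZVP the class's median move is small, -0.5 kcal/mol: on a next step of this class computed alike it is the allowance that counts: 1.3 kcal/mol around the barrier at B3LYP-D3(BJ)/def2-SVP with the median added, as in eight of ten or more of these steps. For this step too the sum came within the allowance: 39.6 kcal/mol, 0.3 kcal/mol from its barrier at B3LYP-D3(BJ)/def2-TZVP; with nothing added the two barriers lie 0.2 kcal/mol apart; this step is itself among the 117 steps counted.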